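Start with what hangs on the reacting atoms of `C[CH:4](C)[C:2](=O)[CH:1]=[N+:5]=[N-:8]`. The carbonyl carbon C2 carries the oxygen and an isopropyl group, joined through C4, the carbon that bears the two methyl groups. Next door, C1 carries one hydrogen and the diazo group, with N5 bound to C1 and N8 at the tip. A synthetic chemist calls this a diazo ketone, and the reaction drawn for it is `C[CH:4](C)[C:2](=O)[CH:1]=[N+:5]=[N-:8]>>C[CH:4](C)[CH:1]=[C:2]=O.[N:5]#[N:8]`.

Go through the two sides atom by atom. The product side holds two molecules: the ketene `C[CH:4](C)[CH:1]=[C:2]=O` and nitrogen, `[N:5]#[N:8]`. On the left C4 is bound to C2, and on the right it is bound to C1, so the isopropyl group has changed carbons. This is the shift known as the Wolff rearrangement. C4 keeps its hydrogen and both methyl groups, and only its fourth bond changes partner. C4-C2 breaks and C4-C1 forms. C1-N5 breaks as well, and the two nitrogens leave as one neutral molecule, in which N5-N8 rises to a triple bond. The plus charge on N5 and the minus charge on N8 of the drawing are gone on the product side. C2-C1 rises to a double bond. The oxygen stays double-bonded to C2 on both sides, and in the ketene C2 has no other neighbour than the oxygen and C1, while C1 carries the hydrogen and the isopropyl group. All of this is one step, with one saddle point between the diazo ketone and the products.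

How high is that saddle point?

Energies are electronic, at B3LYP-D3(BJ)/def2-SVP; the barrier is counted from the minimum at the reactant end of the path; each number in a solvent rests on single points at the gas-phase geometries and is set against the gas phase; 0.5 kcal/mol or less counts as about the same. The calculation finds a barrier of 42.4 kcal/mol in the gas phase. With the conductor-like model, acetonitrile lowers the barrier by 0.5 kcal/mol; toluene lowers it by 0.3 kcal/mol: both count as about the same as in the gas phase. With SMD, acetonitrile leaves the barrier unchanged to the tenth of a kcal/mol; toluene raises it by 0.7 kcal/mol: the first counts as about the same as in the gas phase. The two continuum models part most for toluene: SMD gives a barrier 1.0 kcal/mol higher than the conductor-like model. By charge is meant the IAO charge. The labelled atoms are the isopropyl carbon C4, the carbonyl carbon C2, the diazo carbon C1 and the two nitrogens N5 and N8; at them C4-C1 forms, C4-C2 and C1-N5 break, C2-C1 rises to a double bond and N5-N8 rises to a triple bond. Signs aside, the labelled atoms bear 0.38 e less charge at the transition state than at the reactant end of the path. Of every 100 steps computed alike whose labelled atoms bear over 0.10 e less charge, signs aside, at the transition state, acetonitrile in the conductor-like model lowers the barrier in 31, leaves it about the same in 36 and raises it in 33: this step is one of the 36 with about the same barrier; in SMD acetonitrile leaves this step's barrier about the same. On the same geometries the more reliable ωB97M-V/def2-TZVP gives this step a gas-phase barrier of 33.9 kcal/mol.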